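The azide `COC[N:1]=[N+:9]=[N-:3]` is a chain of three nitrogens, N1, N9 and N3, with a methoxymethyl group on N1 and no group on N3. The partner `[CH:2]#[C:4]C(OC)OC` has a triple bond between C4 and C2, with a dimethoxymethyl group on C4 and a hydrogen on C2. The labelled reaction is `COC[N:1]=[N+:9]=[N-:3].COC(OC)[C:4]#[CH:2]>>COC[n:1]1[n:9][n:3][cH:2][c:4]1C(OC)OC`. As drawn, from left to right, this step is a 1,3-dipolar cycloaddition of an azide to an alkyne. Two bonds form, N1-C4 and N3-C2, and they close a ring of five atoms: N1, N9, N3, C2 and C4. In the product `COC[n:1]1[n:9][n:3][cH:2][c:4]1C(OC)OC` the dimethoxymethyl group on C4 stands next to the methoxymethyl group on N1.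

The forecaster argued that the dimethoxymethyl group would not conjugate with the triple bond. The forecaster reasoned that neither partner would be strongly activated. It reasoned that the frontier orbital gap would stay large. The barrier should then be that of an ordinary uncatalysed case. The forecaster thought that the two neighbouring groups would raise it slightly. The forecaster expected the reaction energy to rest on the exchange of the triple bond and the azide's cumulated double bonds for two new sigma bonds and the new ring. It thought that the neighbouring groups would make the energy released slightly smaller.

For the energies that come next, unless something else is named, barriers are counted from the separated molecules and given in electronic energy, in the gas phase, at ωB97M-V/def2-TZVP//B3LYP-D3(BJ)/def2-SVP. The calculation gives a barrier of 16.6 kcal/mol in electronic energy above the separated molecules at ωB97M-V/def2-TZVP//B3LYP-D3(BJ)/def2-SVP in the gas phase. As for the height of this climb, the blind forecast of 26.0 kcal/mol for the barrier in electronic energy above the separated molecules at ωB97M-V/def2-TZVP//B3LYP-D3(BJ)/def2-SVP in the gas phase turned out 9.4 kcal/mol too high.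

Zero-point energy comes in first, with a barrier of 17.5 kcal/mol in electronic energy with zero-point energy above the separated molecules at ωB97M-V/def2-TZVP//B3LYP-D3(BJ)/def2-SVP in the gas phase. Enthalpy is the next kind, with a barrier of 17.0 kcal/mol in enthalpy above the separated molecules at ωB97M-V/def2-TZVP//B3LYP-D3(BJ)/def2-SVP in the gas phase. The free energy of activation is the difference in free energy between the saddle point and the separated molecules, the quantity that enters a rate constant. Its first value is a barrier of 30.3 kcal/mol in free energy (harmonic, 1 atm) above the separated molecules at ωB97M-V/def2-TZVP//B3LYP-D3(BJ)/def2-SVP in the gas phase. A separate treatment of the low modes brings a barrier of 31.1 kcal/mol in free energy (low modes after Grimme, 1 atm) above the separated molecules at ωB97M-V/def2-TZVP//B3LYP-D3(BJ)/def2-SVP in the gas phase. A change of standard state brings a barrier of 28.4 kcal/mol in free energy (harmonic, 1 M) above the separated molecules at ωB97M-V/def2-TZVP//B3LYP-D3(BJ)/def2-SVP in the gas phase. Both choices at once bring a barrier of 29.3 kcal/mol in free energy (low modes after Grimme, 1 M) above the separated molecules at ωB97M-V/def2-TZVP//B3LYP-D3(BJ)/def2-SVP in the gas phase.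

The same structures can also be scored by other methods. One set of structures, the saddle point and the minima on both sides as optimised at B3LYP-D3(BJ)/def2-SVP, gives a barrier in electronic energy above the separated molecules in the gas phase of 10.2 kcal/mol at B3LYP-D3(BJ)/def2-SVP, 9.5 kcal/mol at B3LYP-D3(BJ)/6-31G(d), 16.2 kcal/mol at M06-2X/6-311+G(d,p), 13.9 kcal/mol at ωB97X-D/def2-SVP and 16.6 kcal/mol at ωB97M-V/def2-TZVP. Each shift is taken against the method that produced the geometries. In electronic energy in the gas phase, the change from B3LYP-D3(BJ)/def2-SVP to B3LYP-D3(BJ)/6-31G(d)//B3LYP-D3(BJ)/def2-SVP moves the barrier, counted from the separated molecules, by 0.7 kcal/mol: the two values count as about the same. In electronic energy in the gas phase, the change from B3LYP-D3(BJ)/def2-SVP to ωB97X-D/def2-SVP//B3LYP-D3(BJ)/def2-SVP raises the barrier, counted from the separated molecules, by 3.7 kcal/mol. In electronic energy in the gas phase, the change from B3LYP-D3(BJ)/def2-SVP to M06-2X/6-311+G(d,p)//B3LYP-D3(BJ)/def2-SVP raises the barrier, counted from the separated molecules, by 6.0 kcal/mol.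

The path ends in a reaction energy that comes to -70.2 kcal/mol in electronic energy between the minima at the two ends of the path at ωB97M-V/def2-TZVP//B3LYP-D3(BJ)/def2-SVP in the gas phase. The same two minima carry a reaction energy that comes to -68.8 kcal/mol in electronic energy between the minima at the two ends of the path at B3LYP-D3(BJ)/def2-SVP in the gas phase. The separated molecules have a reaction energy that comes to -77.0 kcal/mol in electronic energy between the separate, relaxed molecules of the two sides at ωB97M-V/def2-TZVP//B3LYP-D3(BJ)/def2-SVP in the gas phase. The blind forecast of -60.0 kcal/mol for the reaction energy in electronic energy between the separate, relaxed molecules of the two sides at ωB97M-V/def2-TZVP//B3LYP-D3(BJ)/def2-SVP in the gas phase turned out 17.0 kcal/mol too high.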